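The bond to be made in `COC(=O)c1ccc([C:8]#[N+:6][CH-:1][C:4](OC)=[O:5])cc1>>COC(=O)c1ccc(-[c:8]2[o:5][c:4](OC)[cH:1][n:6]2)cc1` is C8-O5, and the drawing marks no bond as broken. The step drawn here, read from left to right, is a ring closure of a C-acyl nitrile ylide to an oxazole. On the left, C8 carries the aryl ring with its para ester group and is triply bonded to N6, which holds the formal positive charge. N6 is joined to C1, which bears one hydrogen and the formal negative charge. C1 is joined to C4, which carries the methoxy group and is doubly bonded to O5. The chain C8, N6, C1, C4, O5 has its two ends joined in the product, so a ring closes. The product holds a five-membered ring of one oxygen, one nitrogen and three carbons, with the methoxy group and the aryl ring still in place. The drawing also rewrites the neighbouring bonds: C4-O5 drops to a single bond, C1-C4 gains double-bond character, and C8-N6 is a triple bond on the left and a ring bond on the right.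

How far has C8-O5 closed at the saddle point? Have the neighbouring bonds moved with it? Does charge shift on the two atoms that meet?

The saddle point, with a single imaginary frequency of 192i cm-1, has C8-O5 at 2.25 Å at the transition state, and the end of the path has C8-O5 at 1.38 Å at the product end of the path. By bond order is meant the Wiberg bond order in the IAO basis, by charge the IAO charge, at B3LYP-D3(BJ)/def2-SVP. The closing bond has a bond order of 0.22 for C8-O5 at the transition state, and C8-O5 has made 19% of its change in bond order. Around it, the calculation has a bond order of 1.19 for C1-C4, a bond order of 2.09 for C8-N6 and a bond order of 1.53 for C4-O5. For the oxygen that closes the ring, the calculation has O5 with a charge of -0.51 e at the reactant end of the path and O5 with a charge of -0.50 e at the transition state. For the carbon it meets, the optimised structures have C8 with a charge of 0.16 e at the reactant end of the path and C8 with a charge of 0.23 e at the transition state. The transition state is early.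

For the energies, unless something else is named, an energy here is an electronic energy with zero-point energy at ωB97M-V/def2-TZVP on geometries from B3LYP-D3(BJ)/def2-SVP in the gas phase and a barrier is counted from the reactant at its lowest located minimum. How high is the barrier to closing this ring, and what does the choice of method do to it? The barrier in electronic energy with zero-point energy above the reactant at its lowest located minimum in the gas phase, always with the saddle point and the minima on both sides as optimised at B3LYP-D3(BJ)/def2-SVP, comes to 5.9 kcal/mol at B3LYP-D3(BJ)/def2-SVP, 8.2 kcal/mol at M06-2X/def2-TZVP, 6.1 kcal/mol at PBE0-D3(BJ)/def2-SVP, 6.4 kcal/mol at PBE0-D3(BJ)/def2-TZVP and 5.1 kcal/mol at ωB97M-V/def2-TZVP. Continuum models of the medium are a separate question. At B3LYP-D3(BJ)/def2-SVP, in electronic energy, the SMD (solvation model based on density) continuum model of acetonitrile in place of the gas phase raises the barrier, counted from the reactant at its lowest located minimum, by 2.5 kcal/mol. At B3LYP-D3(BJ)/def2-SVP, in electronic energy, the SMD (solvation model based on density) continuum model of toluene in place of the gas phase raises the barrier, counted from the reactant at its lowest located minimum, by 1.7 kcal/mol. Where does the step end? The calculation closes it with a -28.5 kcal/mol reaction energy between the reactant and the product, each at its lowest located minimum, in electronic energy with zero-point energy at ωB97M-V/def2-TZVP//B3LYP-D3(BJ)/def2-SVP in the gas phase.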